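In `CO[c:7]1[cH:10][cH:6][cH:9]c(=O)[o:8]1` the six-membered ring holds C7, C10, C6, C9, O8 and a carbonyl carbon. C7 carries a methoxy group and is bonded to the ring oxygen O8, while C9 carries a hydrogen and is bonded to the carbonyl carbon. In `C[C:3]#[CH:5]`, C3 carries a methyl group and C5 a hydrogen. The step as drawn is `CO[c:7]1[cH:10][cH:6][cH:9]c(=O)[o:8]1.C[C:3]#[CH:5]>>CO[C@:7]12[CH:10]=[CH:6][C@H:9](C(=O)[O:8]1)[C:3](C)=[CH:5]2`. As drawn, from left to right, this step is a Diels-Alder reaction of a 2-pyrone with an alkyne. Two bonds form, C9-C3 and C7-C5. The product is bicyclic, with C6-C10 drawn as a double bond and C3-C5 drawn as a double bond, and the carbonyl carbon and O8 form a bridge between C7 and C9.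

How high is the climb to this saddle point? What number deserves the name of barrier, and how far does that number move with the kind of energy counted? And what becomes of it when the same geometries are taken to other levels of theory?

For all that comes next, energies are given in electronic energy at ωB97M-V/def2-TZVP//B3LYP-D3(BJ)/def2-SVP in the gas phase and a barrier is counted from the separated molecules, unless something else is named. On this basis the step has a 24.6 kcal/mol barrier above the separated molecules, in electronic energy at ωB97M-V/def2-TZVP//B3LYP-D3(BJ)/def2-SVP in the gas phase. The other kinds of energy can now be taken in turn. With the zero-point term included, the step has a 25.6 kcal/mol barrier above the separated molecules, in electronic energy with zero-point energy at ωB97M-V/def2-TZVP//B3LYP-D3(BJ)/def2-SVP in the gas phase. Enthalpy brings a 24.8 kcal/mol barrier above the separated molecules, in enthalpy at ωB97M-V/def2-TZVP//B3LYP-D3(BJ)/def2-SVP in the gas phase.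

The free energy of activation is the difference in free energy between the saddle point and the separated reactants at a given temperature and standard state, the quantity that enters the rate constant of transition state theory. The harmonic treatment gives a 37.8 kcal/mol barrier above the separated molecules, in free energy (harmonic, 1 atm) at ωB97M-V/def2-TZVP//B3LYP-D3(BJ)/def2-SVP in the gas phase. With the low modes treated after Grimme, the step shows a 37.9 kcal/mol barrier above the separated molecules, in free energy (low modes after Grimme, 1 atm) at ωB97M-V/def2-TZVP//B3LYP-D3(BJ)/def2-SVP in the gas phase. The other standard state brings a 35.9 kcal/mol barrier above the separated molecules, in free energy (harmonic, 1 M) at ωB97M-V/def2-TZVP//B3LYP-D3(BJ)/def2-SVP in the gas phase, and beside it a 36.0 kcal/mol barrier above the separated molecules, in free energy (low modes after Grimme, 1 M) at ωB97M-V/def2-TZVP//B3LYP-D3(BJ)/def2-SVP in the gas phase.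

The level of theory is the next thing to vary. Across the levels, keeping the structures of the saddle point and of the minima on both sides as B3LYP-D3(BJ)/def2-SVP gave them, the barrier in electronic energy above the separated molecules in the gas phase is 21.4 kcal/mol at B3LYP-D3(BJ)/def2-SVP, 29.3 kcal/mol at B3LYP/6-31G(d), 24.9 kcal/mol at B3LYP-D3(BJ)/def2-TZVP and 24.6 kcal/mol at ωB97M-V/def2-TZVP. Setting the levels against one another, with B3LYP-D3(BJ)/def2-SVP as the reference, B3LYP/6-31G(d)//B3LYP-D3(BJ)/def2-SVP gives a barrier, counted from the separated molecules, that is 7.9 kcal/mol higher, in electronic energy in the gas phase. In the same comparison, with B3LYP-D3(BJ)/def2-SVP as the reference, B3LYP-D3(BJ)/def2-TZVP//B3LYP-D3(BJ)/def2-SVP gives a barrier, counted from the separated molecules, that is 3.5 kcal/mol higher, in electronic energy in the gas phase.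

Where does the step lead? The path closes with a reaction energy of -23.0 kcal/mol between the minima at the two ends of the path, in electronic energy at B3LYP-D3(BJ)/def2-SVP in the gas phase. The step has a reaction energy of -28.6 kcal/mol between the minima at the two ends of the path, in electronic energy at ωB97M-V/def2-TZVP//B3LYP-D3(BJ)/def2-SVP in the gas phase.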